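`C[N:1](O)[CH2:8][CH2:6][C:7](N)=O`

The ring in which the bonds change consists of four atoms at the saddle point, N1, C8, C6 and C7, and the step is drawn as `C[N:1](O)[CH2:8][CH2:6][C:7](N)=O>>[CH2:6]=[CH2:8].C[N:1](O)[C:7](N)=O`. A carbon-nitrogen bond forms, a carbon-carbon bond breaks, a carbon-nitrogen bond breaks and a carbon-carbon single bond becomes a double bond: this pattern the step shares with the other members of its class, steps that start from one molecule, all from two public data sets, all recomputed at one level. In the steps of one class the same bonds change and the same ones share an atom; the members have at most 10 non-hydrogen atoms.

The reactant is a single open-chain molecule, and its backbone runs from N1 through C8 and C6 to C7. N1 is a neutral amine nitrogen with three substituents: a methyl group, a hydroxyl group and C8. C8 and C6 are methylene carbons, each with two hydrogens and no other substituent. C8 is bonded to N1 and C6, while C6 is bonded to C8 and C7. C7 is the carbonyl carbon of a primary amide: besides C6, it bears a doubly bonded oxygen and an amino group. N1 and C7 stand three bonds apart in the reactant. No drawn structure carries a formal charge. Across the step, C6-C7 breaks, C8-N1 breaks and N1-C7 forms, while C8-C6 rises to a double bond. Two molecules result: ethene, made up of C6 and C8, and a urea in which N1 now bears C7 in the place of C8.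

The two barriers are taken from the minimum at the reactant end of the path; one level serves throughout, B3LYP-D3(BJ)/def2-SVP, for geometries and harmonic frequencies too; free energies are for an ideal gas at 1 atm, 298.15 K; in this class one molecule passes through the saddle point. To reach a free energy of activation the electronic barrier is corrected for zero-point energy, for thermal enthalpy and, through minus the temperature times its change, for entropy. In free energy the barrier of this step reads 66.3 kcal/mol, in electronic energy 68.9 kcal/mol: they differ by the correction, -2.6 kcal/mol. 387 of this class's steps give a median correction of -1.9 kcal/mol; their middle four fifths span -3.4 kcal/mol to -0.8 kcal/mol; the step told here lies inside that range. To estimate a further step of this class, take 1.9 kcal/mol off its electronic barrier and expect to be within 1.5 kcal/mol, as for at least four in five counted steps. Checked on this step itself: 67.0 kcal/mol from the rule, 66.3 kcal/mol from the calculation, a distance of 0.7 kcal/mol, inside the margin.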